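Notes to self on the azimine step. Start at the reactant end, with the two partners as drawn: `C/[N:4]=[N+:1](\C)[N-:2]C(=O)C(F)(F)F.C[C:5]([N+](=O)[O-])=[CH2:7]>>C[N:4]1[N:1](C)[N:2](C(=O)C(F)(F)F)[C@@:5](C)([N+](=O)[O-])[CH2:7]1`.

Left partner first. Its three nitrogens run in a chain, N4, N1, N2. N4 carries a methyl group and is drawn double-bonded to N1. N1, the middle atom, holds the formal plus charge and a second methyl group. N2 holds the formal minus charge and carries the trifluoroacetyl group through its carbonyl carbon. The other partner is a small alkene. C5 carries a methyl group and the nitro group; C7 is a methylene end with two hydrogens. The double bond joins C5 and C7.

Now the right-hand side. Two bonds form, N4-C7 and N2-C5, and N4, N1, N2, C5 and C7 make a ring of five atoms. N4-N1 drops to a single bond, and C7-C5 drops to a single bond as well. Each ring nitrogen has three single bonds in the drawing, and the formal charges on N1 and N2 are gone. C7 is now a ring methylene between N4 and C5. C5 ends up with four different substituents: methyl, nitro, N2 and C7.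

The step drawn here, read from left to right, is a 1,3-dipolar cycloaddition of an azimine to an alkene.

Now to the calculation. The level is B3LYP-D3(BJ)/def2-SVP in the gas phase and the energies are given in electronic energy, unless something else is named; a barrier is counted from the complex of the two partners. The path computed for this step runs through the exo saddle point. By bond order is meant the Wiberg bond order in the IAO basis, by charge the IAO charge. Along the path the bonds change in one stage.

Two pairs of atoms to watch: N4 with C7, and N2 with C5. Take both pairs on the climb: at 23% of the stretch of the path in which the bonds change the electronic energy at B3LYP-D3(BJ)/def2-SVP in the gas phase is 9.4 kcal/mol above the complex of the two partners, with N4-C7 at 2.23 Å (bond order 0.20), N2-C5 at 2.57 Å (0.10).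

Where does the transition state lie? The transition state comes at 43% of the stretch of the path in which the bonds change.

How high is the barrier there? The saddle point carries a 13.2 kcal/mol barrier in electronic energy above the complex of the two partners at B3LYP-D3(BJ)/def2-SVP in the gas phase. Beside it stands an 18.5 kcal/mol barrier in electronic energy above the complex of the two partners at ωB97M-V/def2-TZVP//B3LYP-D3(BJ)/def2-SVP in the gas phase.

And how far have the bond changes come there? Judged by how far the bond changes have come at the transition state, 37% on average (under 40% early, over 60% late), the transition state is early; the per cent of the stretch says where it lies on the way, which is another measure.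

The pair N2 and C5 holds the trifluoroacetyl and nitro groups; the pair N4 and C7 holds a methyl group and two hydrogens. Now N4-C7 and N2-C5 again: at 51% of the stretch of the path in which the bonds change the electronic energy at B3LYP-D3(BJ)/def2-SVP in the gas phase is 12.0 kcal/mol above the complex of the two partners, with N4-C7 at 1.80 Å (bond order 0.64), N2-C5 at 2.28 Å (0.32).

The point at 51% of that stretch is not the path's end: its energy stands 44.7 kcal/mol above the minimum at the product end of the path. The calculation finds a reaction energy in electronic energy between the minima at the two ends of the path at B3LYP-D3(BJ)/def2-SVP in the gas phase that comes to -32.7 kcal/mol.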